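`[CH2:1]=[N+:6]=[N-:5].CCO[C:4]#[CH:3]>>CCO[C:4]1=[CH:3][CH2:1][N:6]=[N:5]1`

`COC(=O)[CH:1]=[N+:6]=[N-:5].CCO[C:4]#[CH:3]>>CCO[C:4]1=[CH:3][C@@H:1](C(=O)OC)[N:6]=[N:5]1`

The two reactions drawn here belong to one class: read from left to right, each is a 1,3-dipolar cycloaddition of a diazo compound to an alkyne.

The single change between the two structures is one group on C1. In the hydrogen member the diazo compound is diazomethane, with two hydrogens on C1; in the methoxycarbonyl member it is methyl diazoacetate, where a methoxycarbonyl group takes the place of one of those hydrogens. That group sits directly on a reacting atom, one that gains a bond. The diazo unit runs C1, N6, N5, with the positive formal charge on N6 and the negative one on N5. Both members use the same partner, ethoxyacetylene, a terminal alkyne whose triple bond joins C3, which carries a hydrogen, to C4, which carries the ethoxy group. In both reactions two bonds form, C1-C3 and N5-C4, and no bond breaks outright. C1-N6 drops to a single bond and C3-C4 drops to a double bond. Each product is a neutral ring of five atoms, in the order C1, C3, C4, N5, N6 and back to C1, with N5 and N6 doubly bonded and the ethoxy group on C4. C1 is the one saturated ring atom; in the methoxycarbonyl member it carries the ester group and one hydrogen.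

Every barrier below is computed at B3LYP-D3(BJ)/def2-SVP in the gas phase; at 1.0 kcal/mol or less a gap counts as too close to call; for either member a barrier is the height above the separated molecules; both kinds of energy are computed on one set of geometries, optimised at B3LYP-D3(BJ)/def2-SVP, with the harmonic frequencies from there; the free energies are for 298.15 K, each molecule taken as an ideal gas at 1 atm; at the saddle point the two molecules move as one: of two molecules' translation and rotation only one molecule's is left, and the free energy counts that loss where the electronic energy does not.

In electronic energy, the hydrogen member has a barrier of 14.0 kcal/mol and the methoxycarbonyl member one of 15.4 kcal/mol, a gap of 1.4 kcal/mol with the hydrogen member as the lower.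

In free energy one finds a barrier of 26.5 kcal/mol for the hydrogen member and of 28.7 kcal/mol for the methoxycarbonyl member: the two lie 2.2 kcal/mol apart, and the hydrogen member has the lower barrier.

The barriers move by +12.5 kcal/mol for the hydrogen member and by +13.3 kcal/mol for the methoxycarbonyl member between electronic energy and free energy: the gap (the methoxycarbonyl member's barrier less the hydrogen member's) goes from +1.4 kcal/mol to +2.2 kcal/mol and so moves by 0.8 kcal/mol.

Over 327 counted pairs, made of 313 reactions of this class, by size, the median move is 12.8 kcal/mol for a barrier and 0.6 kcal/mol for a gap, and eight gaps of ten move by 1.1 kcal/mol or less; counted over the 226 pairs whose gap is called in electronic energy: the same order in free energy in 196, the other order in none, too close to call in 30; this pair is among those counted.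

Should a further pair of this class come up, the gap in electronic energy carries over to free energy as it is, within 1.1 kcal/mol in eight cases of ten; a barrier by itself moves by 12.8 kcal/mol in the median, at least twice as far as a gap (0.6 kcal/mol); these numbers leave aside how near the harmonic treatment comes to the truth.

With 0.8 kcal/mol, the move of this pair's gap lies within the allowance of 1.1 kcal/mol; and the order stands: the lower barrier is the hydrogen member's in electronic energy and in free energy.

How often such an estimate holds was counted on some computed cases of the class; for further cases it may hold less often.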